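`[H]/[N:4]=[C:9](/C)N.[H]/N=[C:7](/N)[N:1](C)C`

Which of the bonds C7-C9, N1-N4 and N1-C7 have to be made and which broken in `[H]/[N:4]=[C:9](/C)N.[H]/N=[C:7](/N)[N:1](C)C>>[H]/N=[C:7](/N)[C@@:9](C)(N)[NH:4][N:1](C)C`, and what barrier does the step have? In this step, as in every member of its class, a carbon-carbon bond forms, a nitrogen-nitrogen bond forms, a carbon-nitrogen bond breaks and a carbon-nitrogen double bond becomes a single bond; the members are steps that start from two molecules, all from a public data set and recomputed here. The class takes in which changing bonds share an atom and leaves out all else in a structure; in size the members go up to 10 non-hydrogen atoms. Acetamidine, `[H]/[N:4]=[C:9](/C)N`, supplies C9 and N4. C9 carries a methyl group and an amino group and is joined to N4 by a double bond, and N4 carries one hydrogen. The dimethylguanidine `[H]/N=[C:7](/N)[N:1](C)C` supplies C7 and N1. C7 carries an imino group and an amino group beside N1, and N1 carries two methyl groups. C7-C9 forms, and this new bond links the two carbons that each carry an amino group. N1-N4 forms between the dimethylamino nitrogen and the imino nitrogen of acetamidine. N1-C7 breaks, which parts the dimethylamino group from the guanidine carbon. C9-N4 drops to a single bond. The reacting atoms C7, C9, N4 and N1 form a ring of four atoms at the saddle point. The product `[H]/N=[C:7](/N)[C@@:9](C)(N)[NH:4][N:1](C)C` is one open-chain molecule with a carbon-carbon bond and a nitrogen-nitrogen bond that neither reactant has. C9 is now a stereocentre bearing C7, N4, a methyl group and an amino group. N4 bears C9, N1 and one hydrogen, and with N1 it makes a hydrazine unit carrying two methyl groups. C7 now bears C9 in place of N1. Gas phase, electronic energies, barriers from the separated molecules; the geometries come from B3LYP-D3(BJ)/def2-SVP. 93.8 kcal/mol at B3LYP/def2-SVP, 84.5 kcal/mol at B3LYP-D3(BJ)/def2-SVP: this step's barrier moves by -9.3 kcal/mol between the two. Its class, 44 steps computed alike, has a median of -6.6 kcal/mol for that change, with eight of ten from -7.7 kcal/mol to -5.5 kcal/mol: this step lies under the lower end of that span. The barrier at B3LYP-D3(BJ)/def2-SVP of a next step computed alike is estimated by its barrier at B3LYP/def2-SVP with the class's median added, give or take 1.1 kcal/mol: eight of ten or more of the counted steps lay inside. Taken as it is, this step's barrier at B3LYP/def2-SVP misses the one at B3LYP-D3(BJ)/def2-SVP by 9.3 kcal/mol; the class's median added gives a sum of 87.2 kcal/mol, 2.7 kcal/mol away: outside the allowance. This step belongs to the 44 steps counted.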